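`CC(C)/[CH:7]=[S+:1]/[O-:2].CN(C)C(=O)[CH:6]=[CH2:4]>>CC(C)[C@H:7]1[S:1][O:2][C@H:6](C(=O)N(C)C)[CH2:4]1`

`CC(C)/[CH:7]=[S+:1]/[O-:2].CNC(=O)[CH:6]=[CH2:4]>>CNC(=O)[C@@H:6]1[O:2][S:1][C@@H:7](C(C)C)[CH2:4]1`

Taken from left to right as drawn, the one reaction is a 1,3-dipolar cycloaddition of a sulfine (a thiocarbonyl oxide) to an alkene and so is the other.

The dimethylcarbamoyl member and the methylcarbamoyl member start from the same sulfine, in which C7 carries an isopropyl group and is double-bonded to S1, with O2 on S1; S1 bears a formal positive charge and O2 a formal negative one. The other molecule on the left-hand side of each reaction is an alkene whose methylene end, C4, is double-bonded to C6. The right-hand side of each is one neutral molecule with a ring of five atoms, running C7, S1, O2, C6, C4 and back to C7. Two bonds are new there: C7-C4 forms between the sulfine carbon and the methylene end, and O2-C6 forms between the sulfine oxygen and the other alkene carbon. C7-S1 drops to a single bond. C4-C6 drops to a single bond. The formal charges on S1 and O2 are gone. The group that is changed stands on C6, an atom whose bonds change: on an alkene carbon on the left-hand side, on a ring carbon bonded to O2 on the right-hand side. Its nitrogen carries two methyl groups in the dimethylcarbamoyl member, one methyl group and one hydrogen in the methylcarbamoyl member. A carbonyl carbon lies between that nitrogen and C6.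

Lower means further towards the negative; at 1.0 kcal/mol or less apart, two reaction energies are too close to call; either member's reaction energy is a difference between the separate, relaxed molecules of the two sides: right-hand side less left-hand side; structures are not part of the comparison: reactants and products are those of B3LYP-D3(BJ)/def2-SVP, and so are the harmonic frequencies; the reaction energies compared come from the single level B3LYP-D3(BJ)/def2-SVP, for the gas phase; the zero-point-corrected energy of a molecule is its electronic energy together with what its harmonic vibrations hold at absolute zero. For the reaction energy in electronic energy the calculation returns -47.5 kcal/mol for the dimethylcarbamoyl member and -48.9 kcal/mol for the methylcarbamoyl member, so that the methylcarbamoyl member lies 1.4 kcal/mol lower. In the zero-point-corrected energy the dimethylcarbamoyl member shows a reaction energy of -42.8 kcal/mol, the methylcarbamoyl member one of -44.1 kcal/mol; the methylcarbamoyl member's reaction energy is the lower of the two, by 1.3 kcal/mol. On paper, the methylcarbamoyl member's reaction forwards and the dimethylcarbamoyl member's backwards add up to an exchange, whose energy is the methylcarbamoyl member's reaction energy less the dimethylcarbamoyl member's. From electronic energy to the zero-point-corrected energy, +4.7 kcal/mol is the shift of the dimethylcarbamoyl member's reaction energy and +4.8 kcal/mol that of the methylcarbamoyl member's; the difference was -1.4 kcal/mol and becomes -1.3 kcal/mol: a change of 0.1 kcal/mol. Within the class (480 counted pairs from 376 reactions), one reaction energy shifts by 4.8 kcal/mol and a pair's difference by 0.2 kcal/mol (median sizes); in eight pairs out of ten the difference changes by 0.4 kcal/mol at most; ranking is possible in electronic energy for 374 pairs: in the zero-point-corrected energy the ranking comes out the same in 360, opposite in none, too close to call in 14; that count includes this pair. Looking ahead to the next pair of this class, take the difference as it stands in electronic energy and use that value in the zero-point-corrected energy: eight pairs out of ten stay within 0.4 kcal/mol; the lower member stays the lower in 360 of 374 pairs that can be ranked; for a single reaction energy the median shift is 4.8 kcal/mol, two times the difference's 0.2 kcal/mol or more; agreement between the two settings is counted; the accuracy of the harmonic treatment is a separate matter. This pair: a change of 0.1 kcal/mol in the difference, within the 0.4 kcal/mol that covers eight pairs in ten; and the methylcarbamoyl member keeps the lower reaction energy from electronic energy to the zero-point-corrected energy.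

How often such an estimate holds was counted on some computed cases of the class; for further cases it may hold less often.

Oxidised sulfur needs a larger basis than def2-SVP. With the geometries unchanged, a better level, ωB97M-V/def2-TZVP, gives electronic reaction energies of -38.2 kcal/mol for the dimethylcarbamoyl member and -39.3 kcal/mol for the methylcarbamoyl member.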